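How far along its path does the saddle point of this step lie, and where does that stand among steps of its kind?

Let us take the drawing and read the groups off it: `c1cc(C2CCCC2)[c:8]([N:1]=[N+:4]=[N-:6])[n:7]c1>>c1cc(C2CCCC2)[c:8]2[n:1][n:4][n:6][n:7]2c1`. The left side holds a six-membered ring of five carbons and one nitrogen, a pyridine ring. That nitrogen is N7. C8 is the ring carbon bonded to N7, and it carries the azide group, a chain of three nitrogens: N1 sits on C8, then comes N4, then N6. C8 has one further ring neighbour, a carbon, and that carbon bears a cyclopentyl group, joined through one of its own ring carbons. The other three carbons of the pyridine ring each bear one hydrogen, and one of them is the second ring neighbour of N7. The drawing gives N4 a formal plus charge and N6 a formal minus charge.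

As drawn, from left to right, this step is an azide-tetrazole ring closure.

Now let us go through the bonds, atom by atom. Walk from N7 through C8, N1 and N4 to N6, and you count four bonds between these two atoms in the reactant. The step joins them directly: N7-N6 forms, a new bond between the ring nitrogen and the end of the azide chain. No bond breaks in the drawing, and no atom enters or leaves, so reactant and product are isomers. C8-N1 gains double-bond character. Look now at the right side of the reaction. It shows a five-membered ring fused to the six-membered ring, and that new ring holds four nitrogens and one carbon. Its members, in order around the ring, are C8, N1, N4, N6 and N7, and it shares the atoms C8 and N7 with the six-membered ring. N7 now has three ring bonds, to C8, to N6 and to its carbon neighbour. The product is drawn with no formal charges. The cyclopentyl group stays on its carbon, right beside C8.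

At B3LYP-D3(BJ)/def2-SVP in the gas phase: electronic energies, counted from the minimum at the reactant end of the path; a bond's progress is the share made of its change in Wiberg bond order between the path's two ends.

The barrier comes to 19.3 kcal/mol, the reaction energy to -0.8 kcal/mol.

At the saddle point N7-N6 measures 2.01 Å (bond order 0.43).

There the forming bond has come 35% of its way; in its class, 382 steps computed alike, the median is 36% and eight of ten lie between 23% and 39%: this step lies inside that span.

Cut in two at their median reaction energy, +0.9 kcal/mol, these steps part so: the half with the lower reaction energies has its saddle points at a median of 25%, the other half at 38%: in this class the bonds have come less far at the saddle points of the steps with the lower reaction energies; this step is of the half with the lower reaction energies.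

Three classes, computed alike and ordered by their median reaction energies, each with that median and, behind it, the median of how far the bonds have come at its saddle points: a 1,3-dipolar cycloaddition of a nitrile oxide to an alkyne, 118 steps: -76.2 kcal/mol, 18%; a ring closure of an alpha-diazoimine to a 1,2,3-triazole, 54 steps: -22.4 kcal/mol, 20%; this step's class, 382 steps: +0.9 kcal/mol, 36%.

Within 13 points of the median of this step's class: there lie eight of ten or more of its steps, and so much a next step of the class has to allow for; less far the lower that next step's reaction energy. At the more reliable ωB97M-V/def2-TZVP the median reaction energy for this step's class would be about -5 kcal/mol in place of +0.9 kcal/mol, so over half of the steps counted for it are downhill, not uphill.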